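Before any energy, what does the drawing itself show? The step is `C/[CH:9]=[N+:3](/C)[O-:4].FC(F)(F)C[C:1]#[CH:2]>>C[C@@H:9]1[N:3](C)[O:4][CH:2]=[C:1]1CC(F)(F)F`. In the first reactant, C9 carries a methyl group and one hydrogen and stands in a double bond to N3. N3 carries a methyl group and O4, with a formal positive charge on N3 and a formal negative charge on O4. In the second reactant, C2 is the alkyne end that carries one hydrogen. C1 carries a methylene group, and that methylene bears the trifluoromethyl group.

As drawn, from left to right, this step is a 1,3-dipolar cycloaddition of a nitrone to an alkyne.

What has to change to reach the product? C9-C1 and O4-C2 are the two new bonds, and they close a five-membered ring of C9, N3, O4, C2 and C1. C9-N3 drops to a single bond, and C1-C2, a triple bond as drawn, is a double bond in the product.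

Which structures stand behind the energies? The saddle point and the minima on both sides were optimised at B3LYP-D3(BJ)/def2-SVP in the gas phase, and each other level is a single point on those geometries. At the saddle point the reacting atoms form a ring of five atoms. Two things are open: how high is the barrier of this step, and how far does its number depend on the level? Unless something else is named, an energy here is an electronic energy at B3LYP-D3(BJ)/def2-SVP in the gas phase and a barrier is counted from the separated molecules.

A sceptic asks about the dependence on the level at the outset. What does the first single point do to the barrier? With B3LYP-D3(BJ)/def2-SVP as the reference, B3LYP/6-31G(d)//B3LYP-D3(BJ)/def2-SVP gives a barrier, counted from the separated molecules, that is 7.5 kcal/mol higher, in electronic energy in the gas phase. Does a second single point, with another method and another basis set, carry the same shift? With B3LYP-D3(BJ)/def2-SVP as the reference, ωB97X-D/6-311+G(d,p)//B3LYP-D3(BJ)/def2-SVP gives a barrier, counted from the separated molecules, that is 6.7 kcal/mol higher, in electronic energy in the gas phase. And what of a third, with that second method on a different basis set? With B3LYP-D3(BJ)/def2-SVP as the reference, ωB97X-D/def2-TZVP//B3LYP-D3(BJ)/def2-SVP gives a barrier, counted from the separated molecules, that is 8.7 kcal/mol higher, in electronic energy in the gas phase.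

What, then, are the barriers themselves? Keeping the structures of the saddle point and of the minima on both sides as B3LYP-D3(BJ)/def2-SVP gave them, the barrier in electronic energy above the separated molecules in the gas phase is 8.1 kcal/mol at B3LYP-D3(BJ)/def2-SVP, 15.6 kcal/mol at B3LYP/6-31G(d), 14.8 kcal/mol at ωB97X-D/6-311+G(d,p) and 16.8 kcal/mol at ωB97X-D/def2-TZVP.

One quantity remains to be checked: how much energy separates the two reactants from the product `C[C@H]1C(CC(F)(F)F)=CON1C`? The level of the geometry gives a reaction energy of -50.5 kcal/mol at B3LYP-D3(BJ)/def2-SVP in the gas phase, in electronic energy, between the separate, relaxed molecules of the two sides. The first single point brings a reaction energy of -45.4 kcal/mol at B3LYP/6-31G(d)//B3LYP-D3(BJ)/def2-SVP in the gas phase, in electronic energy, between the separate, relaxed molecules of the two sides. Next comes a reaction energy of -48.8 kcal/mol at ωB97X-D/6-311+G(d,p)//B3LYP-D3(BJ)/def2-SVP in the gas phase, in electronic energy, between the separate, relaxed molecules of the two sides. The third single point brings a reaction energy of -47.9 kcal/mol at ωB97X-D/def2-TZVP//B3LYP-D3(BJ)/def2-SVP in the gas phase, in electronic energy, between the separate, relaxed molecules of the two sides.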